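The forecaster saw the structures, the bonds that change, the level and the medium, and it saw no number of the calculation. The step as drawn is `CCOC(=O)c1ccc(-[c:7]2[n:5][s:8][c:1](=O)[o:6]2)o1>>CCOC(=O)c1ccc([C:7]#[N+:5][S-:8])o1.O=[C:1]=[O:6]`. As drawn, from left to right, this step is a loss of carbon dioxide from a 1,3,4-oxathiazol-2-one to a nitrile sulfide.

Start with the drawing. The reactant has a ring of five atoms. In that ring C7 is bonded to N5, N5 to S8, S8 to C1, C1 to O6, and O6 back to C7. C1 also carries the exocyclic carbonyl oxygen, and C7 carries the furan ring with its ester group. C7-O6 breaks and S8-C1 breaks. C1 leaves with O6 as carbon dioxide. The fragment left behind keeps the furan ring on C7 and has C7 triple-bonded to N5, with a formal positive charge on N5 and a formal negative charge on S8.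

Now the reasoning from those structures alone. The forecaster reasoned that the ring would resist opening even with a stable gas to release. It thought the furan ring on C7 would lower the barrier somewhat by conjugation with the forming triple bond, but it expected no dramatic effect. The forecaster judged S8-C1 to be the weaker and longer of the two breaking bonds, and it expected that bond to stretch the more. It expected C7-O6 to be stronger and shorter, and to end up stretched but far less broken. The forecaster argued that C7 should finish its change into a nitrile carbon only past the transition state. The forecaster concluded that the transition state would sit roughly midway between reactant and fragments, with one bond largely broken and the other moderately stretched.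

Now the height of the climb. What follows is electronic energy at ωB97M-V/def2-TZVP on geometries from B3LYP-D3(BJ)/def2-SVP in the gas phase wherever nothing else is named, with each barrier counted from the reactant at its lowest located minimum. On the geometries optimised at B3LYP-D3(BJ)/def2-SVP, the saddle point's and those of the minima on both sides, the barrier in electronic energy above the reactant at its lowest located minimum in the gas phase comes to 35.4 kcal/mol at B3LYP-D3(BJ)/def2-SVP, 36.4 kcal/mol at B3LYP/6-31G(d), 40.5 kcal/mol at M06-2X/6-311+G(d,p), 42.9 kcal/mol at M06-2X/def2-TZVP and 44.0 kcal/mol at ωB97M-V/def2-TZVP. The blind forecast of 33.0 kcal/mol for the barrier in electronic energy above the reactant at its lowest located minimum at ωB97M-V/def2-TZVP//B3LYP-D3(BJ)/def2-SVP in the gas phase lies 11.0 kcal/mol under the calculated value.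

The other end of the step is the pair of separate products, and for them the calculation has a reaction energy in electronic energy between the separate, relaxed molecules of the two sides at ωB97M-V/def2-TZVP//B3LYP-D3(BJ)/def2-SVP in the gas phase that comes to 22.0 kcal/mol. Solvent comes next, and going from the gas phase to the SMD (solvation model based on density) continuum model of acetonitrile at B3LYP-D3(BJ)/def2-SVP, in electronic energy, moves the barrier, counted from the reactant at its lowest located minimum, by 0.3 kcal/mol, which counts as about the same. Next to that, going from the gas phase to the SMD (solvation model based on density) continuum model of toluene at B3LYP-D3(BJ)/def2-SVP, in electronic energy, moves the barrier, counted from the reactant at its lowest located minimum, by 0.1 kcal/mol, which counts as about the same. Along the path itself, the path has a single stage.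

Back to the ring and its two breaking bonds. The optimised reactant has C7-O6 at 1.37 Å at the reactant end of the path and S8-C1 at 1.80 Å. At the saddle point the calculation has C7-O6 at 2.01 Å at the transition state. The forecast of 1.85 Å for C7-O6 is 0.16 Å shorter than the calculated value. For the sulfur-carbon bond, the computed structure has S8-C1 at 2.24 Å. The forecast of 2.35 Å for S8-C1 is 0.11 Å longer than the calculated value and counts as a hit. But the guess that S8-C1 would stretch the more does not hold: C7-O6 has lengthened more.

Electrons next. The charges are IAO charges and the bond orders are of Wiberg's kind, in the IAO basis, at B3LYP-D3(BJ)/def2-SVP. The sulfur atom has 0.36 e on S8 at the reactant end of the path against 0.11 e on S8 at the transition state. The carbon bound for carbon dioxide has 0.37 e on C1 at the reactant end of the path against 0.52 e on C1 at the transition state. Its ring oxygen neighbour has -0.30 e on O6 at the reactant end of the path against -0.42 e on O6 at the transition state. The carbon that stays with the furan ring has 0.30 e on C7 at the reactant end of the path against 0.28 e on C7 at the transition state.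

The bonds themselves come next, and the computed saddle point has C7-O6 with a bond order of 0.29 and S8-C1 with a bond order of 0.50. Among the ring bonds that survive, it has C7-N5 with a bond order of 2.20 and C1-O6 with a bond order of 1.55. How far along is that? C7-O6 has made 72% of its change in bond order, and S8-C1 has made 52% of its change in bond order. The guess that C7-O6 would be far less broken does not hold: it is the more broken of the two. Over the pair, the two breaking bonds have made 62% of their change in bond order on average. The blind forecast that the transition state would be central does not hold: the saddle point is late.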